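Start with what has to be made and broken in `CO[C@H:4]1[C:9](=O)[CH:7]=[C:8]1c1ccccc1Cl>>CO/[CH:4]=[C:8](\c1ccccc1Cl)[CH:7]=[C:9]=O`. One bond has to break, C9-C4, and no bond forms between atoms that were unconnected. Three bonds change their order: C8-C4, C9-C7 and C7-C8.

The starting material `CO[C@H:4]1[C:9](=O)[CH:7]=[C:8]1c1ccccc1Cl` is a cyclobutenone: a four-membered carbon ring holding a ketone and a double bond. Walk round the ring. C4 carries the methoxy group and one hydrogen, C9 is the ketone carbon, C7 carries one hydrogen, and C8 carries the ortho-chlorophenyl group. C4 is the one stereocentre in the molecule, and it sits between the ketone carbon and the aryl-bearing alkene carbon.

Two curly arrows do the bookkeeping. C9-C4 breaks, and its pair of electrons ends up between C8 and C4, where C8-C4 rises to a double bond. The pair in the ring double bond moves along the chain: C7-C8 drops to a single bond and C9-C7 rises to a double bond.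

Now read the other side. Nothing is added and nothing leaves, so this is one molecule turning into an isomer of itself. The four-membered ring is open, and the product `CO/[CH:4]=[C:8](/[CH:7]=[C:9]=O)c1ccccc1Cl` is a vinylketene. C9 now has two double bonds, one to oxygen and one to C7, and that is the ketene carbon. C4 has become an alkene carbon, and its stereocentre is gone. As drawn, the methoxy group on C4 and the aryl group on C8 stand on the same side of the C8-C4 double bond.

What does it cost to open this ring?

Energies are electronic, at B3LYP-D3(BJ)/def2-SVP; the barrier is counted from the minimum at the reactant end of the path; each number in a solvent rests on single points at the gas-phase geometries and is set against the gas phase; 0.5 kcal/mol or less counts as about the same. The calculation puts the ring opening at a barrier of 20.5 kcal/mol in the gas phase. In acetonitrile the conductor-like model raises the barrier by 1.3 kcal/mol and SMD raises it by 1.4 kcal/mol. In toluene the conductor-like model raises the barrier by 0.7 kcal/mol and SMD raises it by 1.0 kcal/mol. Acetonitrile leaves the barrier 0.6 kcal/mol above where toluene leaves it, both in the conductor-like model. The ortho-chlorophenyl group stays on C8 from one end of the step to the other. Charges are IAO charges. The labelled atoms are the four ring carbons as drawn, C4, C9, C7 and C8: C9-C4 breaks, C8-C4 and C9-C7 rise to double bonds, and C7-C8 drops to a single bond. At the transition state the labelled atoms bear about as much charge, signs aside, as at the reactant end of the path. In every 100 steps computed alike whose labelled atoms bear about as much charge, signs aside, at the transition state, acetonitrile in the conductor-like model lowers the barrier in 51, raises it in 16 and leaves it about the same in 33: this step belongs to the 16 with the higher barrier; in SMD acetonitrile raises this step's barrier.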